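`C[Si](C)(C)C[C@H:6]1[CH:1]=[CH:4][CH2:7]1`

The bonds to be made and broken lie among four labelled carbon atoms, C6, C1, C4 and C7, in the reaction `C[Si](C)(C)C[C@H:6]1[CH:1]=[CH:4][CH2:7]1>>C[Si](C)(C)C/[CH:6]=[CH:1]/[CH:4]=[CH2:7]`. The step drawn here, read from left to right, is an electrocyclic ring opening of a cyclobutene. The reactant `C[Si](C)(C)C[C@H:6]1[CH:1]=[CH:4][CH2:7]1` is a carbocycle of four carbons that carries one double bond and one side chain. The product `[CH2:7]=[CH:4]/[CH:1]=[CH:6]/C[Si](C)(C)C` is an open-chain conjugated diene built from the same atoms, and so an isomer of the reactant. Reading the labels around the ring of the reactant gives its connectivity: C6 is joined to C1, C1 to C4 by the double bond, C4 to C7, and C7 to C6. One bond breaks: C6-C7, the single bond between the substituted ring carbon and the ring methylene. No pair of atoms that is unbonded in the reactant is bonded in the product, so the double bonds of the product arise from connections already present. C6-C1 rises to a double bond. C4-C7 rises to a double bond. C1-C4 drops to a single bond. These four changes belong to the same step. C6 bears one hydrogen and the trimethylsilylmethyl group, in which a methylene carbon links C6 to a silicon atom carrying three methyl groups. This group is the one substituent other than hydrogen on the four reacting carbons, and its silicon atom stands one carbon away from C6. C1 and C4, the alkene carbons of the reactant, bear one hydrogen each, and C7 bears two. C6 is a stereocentre as drawn, whereas the product has no stereocentre. In the product, C6 and C1 each bear one hydrogen, the side chain stands on C6, and the silylmethyl group and C4 are drawn trans across C6-C1. C7 is the unsubstituted methylene end of the diene. As drawn, no hydrogen moves from one carbon to another, and the silicon atom keeps its four carbon neighbours. A bond's progress is the share made of its change in Wiberg bond order from end to end of the path; the energies, electronic, in the gas phase, at B3LYP-D3(BJ)/def2-SVP, count from the minimum at the reactant end of the path. This step's barrier is 29.8 kcal/mol and its reaction energy -12.9 kcal/mol. The saddle point has C6-C7 at 2.14 Å (bond order 0.62). The 210 steps of its class, computed alike, have a median of 45% for how far the breaking bond has come at the saddle point, and eight of ten lie between 41% and 49%; here it is 41%: this step lies at the lower edge of that span, within a point of its end. Of these steps the half with a reaction energy of -9.5 kcal/mol or under has its saddle points at a median of 46%, the other half at 43%: 3 points apart, the more downhill half the further along, but step by step no tie bears it out (a correlation of +0.08 between reaction energy and progress): in this class the two halves do not part clearly; this step is of the more downhill half. From class to class: of the 87 classes computed alike, the third whose median reaction energies are the most downhill (-107.9 kcal/mol to -31.5 kcal/mol) has its classes' saddle points at a median of 27%, the middle third 39%, the third at the uphill end (-9.5 kcal/mol to +39.7 kcal/mol) 51%; this step's class, at -9.5 kcal/mol, is of the last third; for related steps textbooks know this direction, the more downhill the earlier the saddle point, as the Hammond postulate; inside this step's own class, as said, the halves do not show it. Within 4 points of the median of this step's class: there lie eight of ten or more of its steps, and so much a next step of the class has to allow for.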